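`F[C:8](=[CH2:10])/[CH:5]=[CH:6]\[CH:3]=[CH:1]/[CH3:7]>>F/[C:8]([CH3:10])=[CH:5]/[CH:6]=[CH:3]\[CH:1]=[CH2:7]`

`C[Si](C)(C)[C:8](=[CH2:10])/[CH:5]=[CH:6]\[CH:3]=[CH:1]/[CH3:7]>>C[Si](C)(C)/[C:8]([CH3:10])=[CH:5]/[CH:6]=[CH:3]\[CH:1]=[CH2:7]`

Each of the two reactions drawn here, read from left to right, is a [1,7]-sigmatropic hydrogen shift.

The fluoro member and the trimethylsilyl member share one chain of seven carbon atoms, running C10, C8, C5, C6, C3, C1, C7. Each reactant is an open-chain triene: double bonds join C8 to C10, C5 to C6 and C3 to C1, C10 is a terminal methylene carbon, and C7 is a methyl carbon that carries H7. In both members H7-C10 forms and H7-C7 breaks, and H7 thereby passes from one end of the chain to the other. In the same step, C7-C1, C3-C6 and C5-C8 each rise to a double bond, and C1-C3, C6-C5 and C8-C10 each drop to a single bond. The one group that differs stands on C8: the fluoro member has a fluorine atom there, the trimethylsilyl member a silicon atom bearing three methyl groups. C8 lies next to C10, the atom that gains H7. Each product is again an open-chain triene, in which C7 is a terminal methylene carbon, C10 is a methyl carbon, and the fluorine atom or the trimethylsilyl group stays on C8.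

Which barrier is the lower is said only for gaps over 1.0 kcal/mol; for either member a barrier is the height above the reactant at its lowest located minimum; each structure is optimised at B3LYP-D3(BJ)/def2-SVP, and the harmonic frequencies are computed on it at the same level; every barrier below is computed at B3LYP-D3(BJ)/def2-SVP in the gas phase; for the free energies every molecule counts as an ideal gas at 1 atm and 298.15 K. The fluoro member comes to a barrier of 21.9 kcal/mol in electronic energy, the trimethylsilyl member to one of 19.5 kcal/mol: the two lie 2.4 kcal/mol apart, and the trimethylsilyl member has the lower barrier. In free energy one finds a barrier of 21.2 kcal/mol for the fluoro member and of 19.1 kcal/mol for the trimethylsilyl member; the trimethylsilyl member's is the lower by 2.1 kcal/mol. The fluoro member's barrier moves by -0.7 kcal/mol from electronic energy to free energy, the trimethylsilyl member's by -0.4 kcal/mol: the gap (the trimethylsilyl member's barrier less the fluoro member's) goes from -2.4 kcal/mol to -2.1 kcal/mol and so moves by 0.3 kcal/mol. With 164 pairs of 66 reactions of this class counted, the same change of the kind of energy moves a barrier by 0.7 kcal/mol in the median and a pair's gap by 0.3 kcal/mol, sizes without sign; eight of ten gaps move by 0.7 kcal/mol or less; the order that is called in electronic energy, in 102 pairs, stands in free energy in 79, is turned round in none and is too close to call in 23; the count takes in this pair too. Turning to a further pair of the class, the estimate of the gap in free energy is the gap in electronic energy, to within 0.7 kcal/mol in eight cases of ten; the barriers themselves move at least twice as far: 0.7 kcal/mol in the median against 0.3 kcal/mol; the 0.7 kcal/mol comes from the spread of the gaps' moves and says nothing of the error of the harmonic treatment. Here the gap moves by 0.3 kcal/mol, which is within the allowance of 0.7 kcal/mol; the order of the two holds, with the trimethylsilyl member the lower in electronic energy as in free energy.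

How often such an estimate holds was counted on some computed cases of the class; for further cases it may hold less often.

Outside that comparison, on the same geometries, the more reliable ωB97M-V/def2-TZVP gives electronic barriers of 27.0 kcal/mol for the fluoro member and 26.8 kcal/mol for the trimethylsilyl member. By those values the two barriers are too close to rank. In free energy, by the same corrections as above, they become 26.3 kcal/mol for the fluoro member and 26.4 kcal/mol for the trimethylsilyl member, so there the two barriers are too close to rank.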